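`COC(=O)[N:9]=[N+:2]=[N-:4].COB(OC)[CH:1]=[CH2:8]`

Student: People quote several barriers for one saddle point, so which number is the barrier of this step?

Tutor: Begin with the ring of five atoms in which the bonds change, N9, N2, N4, C8 and C1, and read them off the step as drawn: `COC(=O)[N:9]=[N+:2]=[N-:4].COB(OC)[CH:1]=[CH2:8]>>COB(OC)[C@@H:1]1[N:9](C(=O)OC)[N:2]=[N:4][CH2:8]1`. The step drawn here, read from left to right, is a 1,3-dipolar cycloaddition of an azide to an alkene. N9 bears the ester group, N4 is the far end of the nitrogen chain, C1 bears the boron with its two methoxy groups, and C8 is the methylene end of the alkene. Two bonds form, N9-C1 and N4-C8. In the same step N9-N2 drops to a single bond, and C1-C8 drops to a single bond. All of this passes through one saddle point. How high does it stand, in which kind of energy, and counted from where?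

Start with the plainest convention: unless something else is named, an energy here is an electronic energy at ωB97M-V/def2-TZVP on geometries from B3LYP-D3(BJ)/def2-SVP in the gas phase and a barrier is counted from the separated molecules. On that footing the calculation arrives at a barrier of 17.0 kcal/mol in electronic energy above the separated molecules at ωB97M-V/def2-TZVP//B3LYP-D3(BJ)/def2-SVP in the gas phase.

Now walk through the kinds of energy, keeping the same zero. The first stop is a barrier of 18.2 kcal/mol in electronic energy with zero-point energy above the separated molecules at ωB97M-V/def2-TZVP//B3LYP-D3(BJ)/def2-SVP in the gas phase. Enthalpy brings a barrier of 17.6 kcal/mol in enthalpy above the separated molecules at ωB97M-V/def2-TZVP//B3LYP-D3(BJ)/def2-SVP in the gas phase.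

The free energy of activation is the difference in Gibbs energy between the saddle point and the chosen starting state, and it is the quantity that enters a rate constant. The harmonic treatment gives a barrier of 30.9 kcal/mol in free energy (harmonic, 1 atm) above the separated molecules at ωB97M-V/def2-TZVP//B3LYP-D3(BJ)/def2-SVP in the gas phase. A separate treatment of the low modes gives a barrier of 32.0 kcal/mol in free energy (low modes after Grimme, 1 atm) above the separated molecules at ωB97M-V/def2-TZVP//B3LYP-D3(BJ)/def2-SVP in the gas phase. The other standard state, with harmonic modes, gives a barrier of 29.0 kcal/mol in free energy (harmonic, 1 M) above the separated molecules at ωB97M-V/def2-TZVP//B3LYP-D3(BJ)/def2-SVP in the gas phase. With the low modes treated separately once again, the count comes to a barrier of 30.1 kcal/mol in free energy (low modes after Grimme, 1 M) above the separated molecules at ωB97M-V/def2-TZVP//B3LYP-D3(BJ)/def2-SVP in the gas phase.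

Every count so far began at the separated molecules. Is there a second place to start? The calculation yields a barrier of 22.7 kcal/mol in electronic energy above the complex of the two partners at ωB97M-V/def2-TZVP//B3LYP-D3(BJ)/def2-SVP in the gas phase. The free-energy count from that complex is a barrier of 24.0 kcal/mol in free energy (harmonic, 1 atm) above the complex of the two partners at ωB97M-V/def2-TZVP//B3LYP-D3(BJ)/def2-SVP in the gas phase.

How far apart do the two zeros lie? Counted from the complex of the two partners the barrier in electronic energy at B3LYP-D3(BJ)/def2-SVP in the gas phase is 9.6 kcal/mol higher than counted from the separated molecules. One caution: in a basis of this size each partner borrows the other's basis functions once the two are close, which lowers the complex and the transition state by a few kcal/mol against the separated molecules (basis-set superposition).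

And where does the step lead? It leads to the five-membered ring `COB(OC)[C@H]1CN=NN1C(=O)OC`. The step shows a -21.9 kcal/mol reaction energy in electronic energy between the minima at the two ends of the path at B3LYP-D3(BJ)/def2-SVP in the gas phase. The step also shows a -26.6 kcal/mol reaction energy in electronic energy between the minima at the two ends of the path at ωB97M-V/def2-TZVP//B3LYP-D3(BJ)/def2-SVP in the gas phase.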